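Two bonds have to break in `C[C@H:3]1[O:5][C:7](=O)[CH2:9][CH:1]=[C:2]1c1cccc([N+](=O)[O-])c1>>C/[CH:3]=[C:2](/c1cccc([N+](=O)[O-])c1)[CH:1]=[CH2:9].O=[C:7]=[O:5]`: C9-C7 and C3-O5. Both belong to the six-membered ring of the reactant. The remaining changes are changes of bond order: C9-C1 rises to a double bond, C2-C3 rises to a double bond, O5-C7 rises to a double bond, and C1-C2 drops to a single bond. Read from the product side, C7 leaves with O5 and its carbonyl oxygen as carbon dioxide, while C9, C1, C2 and C3 remain as a chain of four carbons, with the methyl group on C3 and the nitrophenyl group on C2. As drawn, from left to right, this step is a retro-hetero-Diels-Alder loss of carbon dioxide from a 3,6-dihydro-2-pyranone to a diene.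

The saddle point and the minima on both sides were optimised at B3LYP-D3(BJ)/def2-SVP in the gas phase, and each other level in this discussion is a single point on those structures. How high is the barrier at the level of the optimisation? What do the single points give for this one saddle point, and how large is each shift?

Unless something else is named, an energy here is an electronic energy at B3LYP-D3(BJ)/def2-SVP in the gas phase, and a barrier is counted from the reactant at its lowest located minimum. At the saddle point the calculation finds a 44.5 kcal/mol barrier in electronic energy above the reactant at its lowest located minimum at B3LYP-D3(BJ)/def2-SVP in the gas phase. A first single point on the same structures yields a 43.7 kcal/mol barrier in electronic energy above the reactant at its lowest located minimum at B3LYP-D3(BJ)/6-31G(d)//B3LYP-D3(BJ)/def2-SVP in the gas phase. The second single point, which changes functional and basis set at once, yields a 50.3 kcal/mol barrier in electronic energy above the reactant at its lowest located minimum at M06-2X/6-311+G(d,p)//B3LYP-D3(BJ)/def2-SVP in the gas phase.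

Now the two sides of the reaction, with the ring on one side and the diene and carbon dioxide on the other. The optimised minima give a reaction energy in electronic energy between the separate, relaxed molecules of the two sides at B3LYP-D3(BJ)/def2-SVP in the gas phase that comes to 4.6 kcal/mol. The first single-point level gives a reaction energy in electronic energy between the separate, relaxed molecules of the two sides at B3LYP-D3(BJ)/6-31G(d)//B3LYP-D3(BJ)/def2-SVP in the gas phase that comes to 5.5 kcal/mol. The second gives a reaction energy in electronic energy between the separate, relaxed molecules of the two sides at M06-2X/6-311+G(d,p)//B3LYP-D3(BJ)/def2-SVP in the gas phase that comes to 4.2 kcal/mol.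

What remains is the shift in the barrier for each single-point level, taken in the same order. Set against B3LYP-D3(BJ)/def2-SVP, B3LYP-D3(BJ)/6-31G(d)//B3LYP-D3(BJ)/def2-SVP moves the barrier, counted from the reactant at its lowest located minimum, by 0.9 kcal/mol, which counts as about the same, both in electronic energy in the gas phase. Set against B3LYP-D3(BJ)/def2-SVP, M06-2X/6-311+G(d,p)//B3LYP-D3(BJ)/def2-SVP raises the barrier, counted from the reactant at its lowest located minimum, by 5.8 kcal/mol, both in electronic energy in the gas phase.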